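`CCC/[C:9](C)=[S+:7]/[O-:3].CO[C:5]#[CH:6]`

I begin with the ring: at the saddle point the reacting atoms C9, S7, O3, C6 and C5 form a ring of five atoms. I write the step down as drawn: `CCC/[C:9](C)=[S+:7]/[O-:3].CO[C:5]#[CH:6]>>CCC[C@@:9]1(C)[S:7][O:3][CH:6]=[C:5]1OC`.

I read the left side. C9 is double-bonded to S7, and S7 is joined to O3. S7 carries the plus charge and O3 the minus charge. C9 also holds a methyl group and a propyl chain. In the alkyne, C5 holds a methoxy group and is triply bonded to C6, which holds a hydrogen. Now the right side. C9-C5 forms. O3-C6 forms, and the drawn product has a five-membered ring. C9-S7 drops to a single bond. C5-C6 is drawn triple on the left and double on the right.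

The step drawn here, read from left to right, is a 1,3-dipolar cycloaddition of a sulfine (a thiocarbonyl oxide) to an alkyne. This sulfine has two forms, and this step starts from the one with the larger group on carbon across from the oxygen; its barrier and reaction energy count from that form alone.

Now for the geometry. The saddle point and the minima on both sides were optimised at B3LYP-D3(BJ)/def2-SVP. Every other level is a single point on those geometries. I have three questions. How high is the barrier at each level? What reaction energy belongs to each level? How far does each level stand from the geometry's own?

I start with the barrier. What follows is electronic energy at B3LYP-D3(BJ)/def2-SVP in the gas phase, with each barrier counted from the separated molecules, wherever nothing else is named. The calculation gives a barrier that comes to 14.0 kcal/mol in electronic energy above the separated molecules at B3LYP-D3(BJ)/def2-SVP in the gas phase. I move to the single points and take a barrier that comes to 21.8 kcal/mol in electronic energy above the separated molecules at B3LYP/6-31G(d)//B3LYP-D3(BJ)/def2-SVP in the gas phase. Next on my list comes a barrier that comes to 16.8 kcal/mol in electronic energy above the separated molecules at M06-2X/6-31G(d)//B3LYP-D3(BJ)/def2-SVP in the gas phase. I write down a barrier that comes to 19.2 kcal/mol in electronic energy above the separated molecules at ωB97X-D/def2-SVP//B3LYP-D3(BJ)/def2-SVP in the gas phase. The last entry is a barrier that comes to 27.7 kcal/mol in electronic energy above the separated molecules at ωB97X-D/def2-TZVP//B3LYP-D3(BJ)/def2-SVP in the gas phase.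

Now the far end of the step, the product against the two starting molecules. I keep the same order. I begin with a -63.8 kcal/mol reaction energy in electronic energy between the separate, relaxed molecules of the two sides at B3LYP-D3(BJ)/def2-SVP in the gas phase. Then I note a -56.0 kcal/mol reaction energy in electronic energy between the separate, relaxed molecules of the two sides at B3LYP/6-31G(d)//B3LYP-D3(BJ)/def2-SVP in the gas phase. After that I have a -68.8 kcal/mol reaction energy in electronic energy between the separate, relaxed molecules of the two sides at M06-2X/6-31G(d)//B3LYP-D3(BJ)/def2-SVP in the gas phase. My next line holds a -68.1 kcal/mol reaction energy in electronic energy between the separate, relaxed molecules of the two sides at ωB97X-D/def2-SVP//B3LYP-D3(BJ)/def2-SVP in the gas phase. I close this list with a -50.1 kcal/mol reaction energy in electronic energy between the separate, relaxed molecules of the two sides at ωB97X-D/def2-TZVP//B3LYP-D3(BJ)/def2-SVP in the gas phase.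

That leaves the third question, and I go through the barriers once more, one level at a time. In electronic energy in the gas phase, the change from B3LYP-D3(BJ)/def2-SVP to B3LYP/6-31G(d)//B3LYP-D3(BJ)/def2-SVP raises the barrier, counted from the separated molecules, by 7.8 kcal/mol. I go on to the next level. In electronic energy in the gas phase, the change from B3LYP-D3(BJ)/def2-SVP to M06-2X/6-31G(d)//B3LYP-D3(BJ)/def2-SVP raises the barrier, counted from the separated molecules, by 2.8 kcal/mol. I take the one after that. In electronic energy in the gas phase, the change from B3LYP-D3(BJ)/def2-SVP to ωB97X-D/def2-SVP//B3LYP-D3(BJ)/def2-SVP raises the barrier, counted from the separated molecules, by 5.2 kcal/mol. One level remains. In electronic energy in the gas phase, the change from B3LYP-D3(BJ)/def2-SVP to ωB97X-D/def2-TZVP//B3LYP-D3(BJ)/def2-SVP raises the barrier, counted from the separated molecules, by 13.7 kcal/mol.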